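`C[C:9](=[S:4])[O:6][c:1]1cccc(-c2cccc(Cl)c2)c1`

Student: When this aryl ring moves from oxygen to sulfur, what happens to the bonds, and how high is the climb?

Tutor: Start with the bonds that have to be made and broken. C1-S4 has to form and C1-O6 has to break. Here is the step as drawn, with the reactant on the left, the product on the right and the reacting atoms labelled: `C[C:9](=[S:4])[O:6][c:1]1cccc(-c2cccc(Cl)c2)c1>>C[C:9]([S:4][c:1]1cccc(-c2cccc(Cl)c2)c1)=[O:6]`. The step drawn here, read from left to right, is a 1,3 shift of an aryl group from oxygen to sulfur in O-aryl thiono compounds.

Let us read the two sides slowly. On the left, C1 is a ring carbon joined to O6, and O6 is joined to C9. C9 carries a methyl group and is double-bonded to S4. On the right, C1 is joined to S4, S4 is joined to C9, and C9 is double-bonded to O6. So O6-C9 rises to a double bond and C9-S4 drops to a single bond. Notice what stays the same. C9 keeps its methyl group and is joined to both O6 and S4 on both sides. The ring of C1 also carries a second benzene ring with a chlorine on it, and that part is drawn alike on both sides. The neighbour of C1 is what differs: O6 on the left, S4 on the right.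

Two conventions come in now. For the numbers, what follows is electronic energy at B3LYP-D3(BJ)/def2-SVP in the gas phase, with each barrier counted from the minimum at the reactant end of the path, wherever nothing else is named. Also, bond orders are Wiberg bond orders in the IAO basis.

In the calculation, the atoms to watch are C1, S4 and O6, and once 3% of the stretch of the path in which the bonds change lies behind, the electronic energy at B3LYP-D3(BJ)/def2-SVP in the gas phase has come to 16.4 kcal/mol above the minimum at the reactant end of the path; C1-S4 measures 2.59 Å (bond order 0.06), C1-O6 measures 1.46 Å (0.90).

Where does the transition state lie? The transition state comes at 49% of the stretch of the path in which the bonds change.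

How far have the bond changes come there? Judged by how far the bond changes have come at the transition state, 54% on average (under 40% early, over 60% late), the transition state is central; the per cent of the stretch says where it lies on the way, which is another measure.

And how high does the path stand at that point? The calculation gives a barrier that comes to 41.9 kcal/mol in electronic energy above the minimum at the reactant end of the path at B3LYP-D3(BJ)/def2-SVP in the gas phase, and beside it stands a barrier that comes to 43.7 kcal/mol in electronic energy above the minimum at the reactant end of the path at ωB97M-V/def2-TZVP//B3LYP-D3(BJ)/def2-SVP in the gas phase.

The path runs in one stage.

Past the transition state, read C1-S4 and C1-O6 once more: once 76% of the stretch of the path in which the bonds change lies behind, the electronic energy at B3LYP-D3(BJ)/def2-SVP in the gas phase has come to 30.0 kcal/mol above the minimum at the reactant end of the path; C1-S4 measures 2.12 Å (bond order 0.85), C1-O6 measures 2.12 Å (0.11).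

At 76% of that stretch the path is not yet at its end: the energy there lies 40.5 kcal/mol above the minimum at the product end of the path. The step as a whole carries a -10.5 kcal/mol reaction energy in electronic energy between the minima at the two ends of the path at B3LYP-D3(BJ)/def2-SVP in the gas phase.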